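The question is which bonds change in the step `CS[CH:8]=[C:2]=O.C1CO[CH:1]=[CH:7]C1>>CS[C@@H:8]1[C:2](=O)[C@H:1]2OCCC[C@@H:7]12` and how high its barrier is.

In `CS[CH:8]=[C:2]=O`, C8 carries a methylthio group and one hydrogen and is doubly bonded to C2, and C2 is doubly bonded to oxygen and carries no other group. C8, C2 and the oxygen make up a ketene unit with two cumulated double bonds. In `C1CO[CH:1]=[CH:7]C1`, C1 carries the ring oxygen and one hydrogen, C7 carries a ring methylene group and one hydrogen, and a double bond joins C1 to C7. This partner is a six-membered ring with one oxygen atom and three methylene groups, and as drawn those methylene groups take no part in the bond changes.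

The product `CS[C@@H:8]1[C:2](=O)[C@H:1]2OCCC[C@@H:7]12` shows where each atom goes. C8 is now bonded to sulfur, hydrogen, C2 and C7. C2 is bonded to C8 and C1 and is the carbon of a ketone group. C1 is bonded to the ring oxygen, hydrogen, C2 and C7. The sulfur-bearing carbon has therefore joined the ring carbon that carries the methylene group, and the carbonyl carbon has joined the ring carbon that carries the oxygen. C8-C7 forms and C2-C1 forms. C8-C2 drops to a single bond, and C1-C7 drops to a single bond. The new ring runs C8, C2, C1, C7 and back to C8, and it shares C1-C7 with the oxygen ring. The product as drawn is a four-membered ketone fused to the six-membered ring, with three stereocentres.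

Each number in a solvent rests on single points at the gas-phase geometries, in electronic energy at B3LYP-D3(BJ)/def2-SVP, and is set against the gas phase; the barrier is counted from the complex of the two partners; up to 0.5 kcal/mol counts as about the same.

For this step the calculation gives a barrier of 26.1 kcal/mol in the gas phase.

The conductor-like model lowers the barrier by 4.4 kcal/mol in acetonitrile and lowers it by 2.3 kcal/mol in toluene.

SMD lowers the barrier by 4.4 kcal/mol in acetonitrile and lowers it by 2.0 kcal/mol in toluene.

Which of the two continuum models is used, the conductor-like one or SMD, moves the barrier by no more than 0.5 kcal/mol for either solvent.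

Charges are IAO charges.

The labelled atoms are, as drawn, C8 and C2 of the ketene unit and C1 and C7 of the ring double bond; C8-C7 and C2-C1 form between them, and C8-C2 and C1-C7 drop to single bonds.

Signs aside, the labelled atoms bear 0.32 e less charge at the transition state than at the reactant end of the path.

Take 100 steps computed alike whose labelled atoms bear over 0.10 e less charge, signs aside, at the transition state: acetonitrile in the conductor-like model lowers the barrier in 31 of them, leaves it about the same in 36 and raises it in 33; this step is among the 31 with the lower barrier; in SMD acetonitrile lowers this step's barrier.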